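`[H]/[O+]=[N:4]/[N:2]([NH-:5])[CH:7](C)[CH3:8]`

Five atoms make up the ring at the saddle point: N5, N2, C7, C8 and H8. What has to be known before any energy is quoted is what this ring does, and that can be read from the reactant `[H]/[O+]=[N:4]/[N:2]([NH-:5])[CH:7](C)[CH3:8]`. N2 carries three neighbours: the anionic nitrogen N5, the nitrogen N4 that leads on to the protonated oxygen, and the carbon C7 of the isopropyl group. C8 is one of the two methyl carbons on C7, and H8 is one of its hydrogens. In this step N5-H8 forms and C8-H8 breaks. C7-N2 breaks as well, C7-C8 and N2-N4 rise to double bonds, and the bond from N4 to the oxygen drops to a single bond. The carbon part leaves as propene, `C=CC`, and the three nitrogens with their oxygen remain as `[NH2:5]/[N:2]=[N:4]/O`, in which N5 now bears two hydrogens.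

A sceptic asks next where these structures come from and how an energy is counted. Here barriers are counted from the minimum at the reactant end of the path; unless something else is named they are given in electronic energy, in the gas phase, at B3LYP-D3(BJ)/def2-SVP. The saddle point and the minima on both sides were optimised there, and every other level is a single point on those structures.

Now the open questions. How much does the barrier move when the level changes? What does the dispersion term alone do to it? And what is the height itself at each level?

Take the dispersion term to begin with: at B3LYP-D3(BJ)/def2-SVP, in electronic energy, the D3(BJ) dispersion term moves the barrier, counted from the minimum at the reactant end of the path, by 0.2 kcal/mol, which counts as about the same. Next comes the change to another level with the triple-zeta basis set: going from B3LYP-D3(BJ)/def2-SVP to M06-2X/def2-TZVP//B3LYP-D3(BJ)/def2-SVP, in electronic energy in the gas phase, raises the barrier, counted from the minimum at the reactant end of the path, by 4.9 kcal/mol. For the remaining level the same question is put, and the calculation finds that going from B3LYP-D3(BJ)/def2-SVP to ωB97M-V/def2-TZVP//B3LYP-D3(BJ)/def2-SVP, in electronic energy in the gas phase, raises the barrier, counted from the minimum at the reactant end of the path, by 4.4 kcal/mol.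

With the shifts known, the heights can be set side by side in the same order of levels. According to the calculation, keeping the structures of the saddle point and of the minima on both sides as B3LYP-D3(BJ)/def2-SVP gave them, the barrier in electronic energy above the minimum at the reactant end of the path in the gas phase is 32.8 kcal/mol at B3LYP-D3(BJ)/def2-SVP, 32.6 kcal/mol at B3LYP/def2-SVP, 37.6 kcal/mol at M06-2X/def2-TZVP and 37.1 kcal/mol at ωB97M-V/def2-TZVP.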